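Take the step as drawn and start with what sits on its reacting atoms: `COC(=O)[C:8]1=[C:1](c2ccc(Br)cc2)[C@H:7]2O[C@@H:4]1[CH:2]=[CH:6]2>>COC(=O)[C:8]#[C:1]c1ccc(Br)cc1.o1[cH:7][cH:6][cH:2][cH:4]1`. As drawn, from left to right, this step is a retro-Diels-Alder loss of an alkyne from a 7-oxanorbornadiene to a furan.

What do you find at C8 and C1? These two carbons share a double bond in the reactant, C8 carries the methyl ester group, and C1 carries the para-bromophenyl group. Beside them stand C4 and C7, each with one hydrogen and each bonded to the oxygen atom. C4 is bonded to C8, and C7 is bonded to C1. The remaining carbons, C2 and C6, each hold one hydrogen and share a double bond, with C2 bonded to C4 and C6 bonded to C7. Count the rings for yourself: the carbon ring of the reactant has six members, and one oxygen atom spans it.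

And what stands on the right? You see two molecules. One is the alkyne, made of C8, C1 and the two groups they carry. The other is unsubstituted furan, made of the oxygen atom with C4, C2, C6 and C7, and a hydrogen on each of these carbons. The furan ring has five members.

Which bonds are gone? C7-C1 breaks and C4-C8 breaks. Which are new? Every bond on the product side joins atoms that are already bonded in the reactant, and what you read there is a new bond order. C8-C1 rises to a triple bond. C7-C6 rises to a double bond, C2-C4 rises to a double bond, and C6-C2 drops to a single bond.

A reaction energy is the difference between the separate, relaxed molecules of the two sides; the two levels differ in how the energy is computed, not in the structures: the geometries are those of B3LYP-D3(BJ)/def2-SVP; electronic energies in the gas phase are used throughout. This step's reaction energy is 14.5 kcal/mol at M06-2X/def2-TZVP and 19.5 kcal/mol at ωB97M-V/def2-TZVP; the shift is +5.0 kcal/mol. In this class, with 242 steps counted, the shift has its median at +4.5 kcal/mol; +3.7 kcal/mol to +5.5 kcal/mol holds eight of ten; among those counted, this step lies inside that span. For a further step of this class, add 4.5 kcal/mol to its reaction energy at M06-2X/def2-TZVP to estimate the one at ωB97M-V/def2-TZVP, allowing 1.0 kcal/mol (how far that span reaches from its median); the margin is on the shift between the two levels alone, not on how accurate either level is. Applied to this step, the rule turns 14.5 kcal/mol into 19.0 kcal/mol (plus 4.5 kcal/mol), where ωB97M-V/def2-TZVP gives 19.5 kcal/mol; the two values lie 0.5 kcal/mol apart, inside the margin.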